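Before trusting any picture of this rearrangement, it pays to ask what the drawing itself commits us to. The reactant is `C[C:3](=O)[N:2](O)/[CH:8]=[CH:9]\C`. Its nitrogen N2 carries three things: a hydroxyl group, the acetyl carbon C3, and the alkene carbon C8. C3 is a carbonyl carbon with its own methyl group. C8 is doubly bonded to C9, and C9 bears a hydrogen and a methyl group. The product is `C[C:3](=O)[CH:9](C)/[CH:8]=[N:2]\O`. There the acetyl group sits on C9, which has become a saturated carbon, and N2 keeps its hydroxyl group as part of an oxime.

What must happen to get from one drawing to the other? C3-N2 breaks. C9-C3 forms. C8-N2 rises to a double bond, and C9-C8 drops to a single bond. The acetyl carbon travels from one end of the three-atom chain N2, C8, C9 to the other, so the reacting atoms N2, C8, C9 and C3 close a ring of four atoms at the transition state.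

The drawings leave several things open. Does the acetyl group let go of nitrogen while it takes hold of carbon, or is one of these events further along than the other? Where on the path does the energy reach its top? How high is that top?

To answer any of this, two conventions have to be fixed. On bonding, bond orders are Wiberg bond orders in the IAO basis. On energy, what follows is electronic energy at B3LYP-D3(BJ)/def2-SVP in the gas phase wherever nothing else is named, with each barrier counted from the minimum at the reactant end of the path.

Start near the reactant end and look at the two bonds that C3 has a stake in, the old one to nitrogen and the new one to carbon. The computed path shows that at 26% of the stretch of the path in which the bonds change the electronic energy at B3LYP-D3(BJ)/def2-SVP in the gas phase is 47.3 kcal/mol above the minimum at the reactant end of the path, with C9-C3 at 2.71 Å (bond order 0.06), C3-N2 at 1.78 Å (0.67).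

A sceptic then wants the sequence stated outright and not inferred by eye. In the calculation, along the path C3-N2 changes before C9-C3.

The next thing to know is where the summit stands among these bond changes. As for its place, the transition state lies at 53% of the stretch of the path in which the bonds change.

How much does it cost to reach that summit? The path's own answer is a 64.0 kcal/mol barrier in electronic energy above the minimum at the reactant end of the path at B3LYP-D3(BJ)/def2-SVP in the gas phase. One functional alone is thin ground for a height, and a second opinion on the same geometries yields a 66.3 kcal/mol barrier in electronic energy above the minimum at the reactant end of the path at ωB97M-V/def2-TZVP//B3LYP-D3(BJ)/def2-SVP in the gas phase.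

What remains is the far end of the stretch. The things to inspect there are the distance between C3 and the nitrogen it left, the hold that C9 has on its new acetyl group, and the energy at that place. The optimised path has it that at 100% of the stretch of the path in which the bonds change the electronic energy at B3LYP-D3(BJ)/def2-SVP in the gas phase is 20.8 kcal/mol above the minimum at the reactant end of the path, with C9-C3 at 1.66 Å (bond order 0.85), C3-N2 at 2.77 Å (0.04).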